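In the reaction `C/[N:3]=[C:6](\c1cccc(Cl)c1)[O:1][C:8](C)=O>>C[N:3]([C:6](c1cccc(Cl)c1)=[O:1])[C:8](C)=O`, N3 bears a methyl group and is double-bonded to C6, C6 carries a meta-chlorophenyl ring and O1, and O1 carries an acetyl group whose carbonyl carbon is C8. As drawn, from left to right, this step is a Mumm rearrangement. As drawn, N3-C8 is the new bond and O1-C8 breaks, while C6-O1 rises to a double bond and C6-N3 drops to a single bond. C8 thus passes from O1 to N3.

The forecaster pictured a single concerted migration of C8 from O1 to N3. It reasoned that the nitrogen lone pair would reach C8 across a short distance with poor orbital alignment. The forecaster judged that the methyl group and the chlorophenyl ring would largely offset each other. It assumed that no solvent would assist charge separation. The forecaster concluded that the shift should demand real energy. The forecaster argued that the step should release energy. It reasoned that the product should share one nitrogen between two amide-type carbonyls, and that this arrangement should stabilize it beyond the imine nitrogen of the reactant.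

A number needs a convention first: unless something else is named, an energy here is an electronic energy at ωB97M-V/def2-TZVP on geometries from B3LYP-D3(BJ)/def2-SVP in the gas phase, and a barrier is counted from the reactant at its lowest located minimum. In the calculation, the saddle point of the step carries a barrier of 20.0 kcal/mol in electronic energy above the reactant at its lowest located minimum at ωB97M-V/def2-TZVP//B3LYP-D3(BJ)/def2-SVP in the gas phase. The blind forecast of 33.0 kcal/mol for the barrier in electronic energy above the reactant at its lowest located minimum at ωB97M-V/def2-TZVP//B3LYP-D3(BJ)/def2-SVP in the gas phase lies 13.0 kcal/mol over the calculated value.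

Other kinds of energy can describe the same saddle point. Zero-point energy brings a barrier of 19.3 kcal/mol in electronic energy with zero-point energy above the reactant at its lowest located minimum at ωB97M-V/def2-TZVP//B3LYP-D3(BJ)/def2-SVP in the gas phase. Going from electronic energy to electronic energy with zero-point energy at B3LYP-D3(BJ)/def2-SVP in the gas phase moves the barrier, counted from the reactant at its lowest located minimum, by 0.7 kcal/mol, which counts as about the same. The enthalpy of activation is the heat content of the saddle point minus that of the reactant, with zero-point and thermal vibrational terms counted in both. The calculation assigns it a barrier of 18.9 kcal/mol in enthalpy above the reactant at its lowest located minimum at ωB97M-V/def2-TZVP//B3LYP-D3(BJ)/def2-SVP in the gas phase. The free-energy count yields a barrier of 20.4 kcal/mol in free energy (harmonic, 1 atm) above the reactant at its lowest located minimum at ωB97M-V/def2-TZVP//B3LYP-D3(BJ)/def2-SVP in the gas phase. Going from electronic energy to free energy (harmonic, 1 atm) at B3LYP-D3(BJ)/def2-SVP in the gas phase moves the barrier, counted from the reactant at its lowest located minimum, by 0.4 kcal/mol, which counts as about the same. Changing the standard state gives a barrier of 20.4 kcal/mol in free energy (harmonic, 1 M) above the reactant at its lowest located minimum at ωB97M-V/def2-TZVP//B3LYP-D3(BJ)/def2-SVP in the gas phase. Another treatment of the low modes yields a barrier of 19.9 kcal/mol in free energy (low modes after Grimme, 1 atm) above the reactant at its lowest located minimum at ωB97M-V/def2-TZVP//B3LYP-D3(BJ)/def2-SVP in the gas phase, and its partner in the other standard state is a barrier of 19.9 kcal/mol in free energy (low modes after Grimme, 1 M) above the reactant at its lowest located minimum at ωB97M-V/def2-TZVP//B3LYP-D3(BJ)/def2-SVP in the gas phase.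

The starting point of the count is a choice as well. The lowest minimum of the reactant is one zero, and the minimum at the reactant end of the path is another. The climb comes out as a barrier of 16.8 kcal/mol in electronic energy above the minimum at the reactant end of the path at ωB97M-V/def2-TZVP//B3LYP-D3(BJ)/def2-SVP in the gas phase.

The step leads on to the imide-like product drawn above. The step shows a -15.9 kcal/mol reaction energy in electronic energy between the separate, relaxed molecules of the two sides at ωB97M-V/def2-TZVP//B3LYP-D3(BJ)/def2-SVP in the gas phase. For the energy of the whole step, the blind forecast of -17.0 kcal/mol for the reaction energy in electronic energy between the separate, relaxed molecules of the two sides at ωB97M-V/def2-TZVP//B3LYP-D3(BJ)/def2-SVP in the gas phase lies 1.1 kcal/mol under the calculated value and counts as a hit. The path has a -19.0 kcal/mol reaction energy in electronic energy between the minima at the two ends of the path at ωB97M-V/def2-TZVP//B3LYP-D3(BJ)/def2-SVP in the gas phase. The path also shows a -20.5 kcal/mol reaction energy in electronic energy between the minima at the two ends of the path at B3LYP-D3(BJ)/def2-SVP in the gas phase.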